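In `C=C/[CH:6]=[N+:8](/C)[O-:3]`, C6 bears a vinyl group, N8 a methyl group, and O3 the formal negative charge. In `CC(=O)N(C)C[C:4]#[CH:5]`, C5 is the terminal carbon of the triple bond, and C4 carries a methylene group joined to the amide nitrogen. The two combine as `C=C/[CH:6]=[N+:8](/C)[O-:3].CC(=O)N(C)C[C:4]#[CH:5]>>C=C[C@H:6]1[N:8](C)[O:3][CH:5]=[C:4]1CN(C)C(C)=O`. C6-C4 forms, O3-C5 forms, and a ring of five atoms closes through C6, N8, O3, C5 and C4. C6-N8 drops to a single bond, and C4-C5 drops from a triple to a double bond.

The step drawn here, read from left to right, is a 1,3-dipolar cycloaddition of a nitrone to an alkyne.

What should this cost, and what should it release? The forecaster reasoned that the group on C4 would stand next to the vinyl group on C6 and hinder the new carbon-carbon bond. It also reasoned that the larger frontier-orbital coefficient of the alkyne should lie on C5 and would prefer to meet C6. The forecaster judged this orientation the less favourable of the two. The vinyl group was expected to lose its conjugation and lift the barrier slightly. For the overall energy, the forecaster reasoned that one alkyne pi bond and the weak nitrone pi system would give way to two new sigma bonds. It expected a downhill step, trimmed by the lost conjugation.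

How high is the saddle point? Energies are given in electronic energy at ωB97M-V/def2-TZVP//B3LYP-D3(BJ)/def2-SVP in the gas phase and a barrier is counted from the separated molecules, unless something else is named. The calculation places it at a barrier of 12.8 kcal/mol above the separated molecules, in electronic energy at ωB97M-V/def2-TZVP//B3LYP-D3(BJ)/def2-SVP in the gas phase. The blind forecast of 18.0 kcal/mol for the barrier in electronic energy above the separated molecules at ωB97M-V/def2-TZVP//B3LYP-D3(BJ)/def2-SVP in the gas phase lies 5.2 kcal/mol over the calculated value.

What does zero-point energy do to that figure? The same saddle point now stands at a barrier of 13.8 kcal/mol above the separated molecules, in electronic energy with zero-point energy at ωB97M-V/def2-TZVP//B3LYP-D3(BJ)/def2-SVP in the gas phase.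

The enthalpy of activation is the difference in heat content between the saddle point and the separated molecules: electronic energy plus zero-point and thermal energy. Here the saddle point has a barrier of 13.3 kcal/mol above the separated molecules, in enthalpy at ωB97M-V/def2-TZVP//B3LYP-D3(BJ)/def2-SVP in the gas phase. At B3LYP-D3(BJ)/def2-SVP in the gas phase, enthalpy in place of electronic energy moves the barrier, counted from the separated molecules, by 0.5 kcal/mol: the two values count as about the same.

And free energy? The harmonic treatment yields a barrier of 26.9 kcal/mol above the separated molecules, in free energy (harmonic, 1 atm) at ωB97M-V/def2-TZVP//B3LYP-D3(BJ)/def2-SVP in the gas phase. At B3LYP-D3(BJ)/def2-SVP in the gas phase, free energy (harmonic, 1 atm) in place of electronic energy raises the barrier, counted from the separated molecules, by 14.1 kcal/mol. With the low modes treated apart, the saddle point has a barrier of 27.7 kcal/mol above the separated molecules, in free energy (low modes after Grimme, 1 atm) at ωB97M-V/def2-TZVP//B3LYP-D3(BJ)/def2-SVP in the gas phase.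

The standard state is the remaining choice. The harmonic treatment then yields a barrier of 25.0 kcal/mol above the separated molecules, in free energy (harmonic, 1 M) at ωB97M-V/def2-TZVP//B3LYP-D3(BJ)/def2-SVP in the gas phase. The low-mode treatment yields a barrier of 25.8 kcal/mol above the separated molecules, in free energy (low modes after Grimme, 1 M) at ωB97M-V/def2-TZVP//B3LYP-D3(BJ)/def2-SVP in the gas phase.

Where does the step lead? The path ends with a -37.0 kcal/mol reaction energy between the minima at the two ends of the path, in electronic energy at B3LYP-D3(BJ)/def2-SVP in the gas phase. It also carries a -40.8 kcal/mol reaction energy between the minima at the two ends of the path, in electronic energy at ωB97M-V/def2-TZVP//B3LYP-D3(BJ)/def2-SVP in the gas phase. The two sides show a -47.9 kcal/mol reaction energy between the separate, relaxed molecules of the two sides, in electronic energy at ωB97M-V/def2-TZVP//B3LYP-D3(BJ)/def2-SVP in the gas phase. The blind forecast of -33.0 kcal/mol for the reaction energy in electronic energy between the separate, relaxed molecules of the two sides at ωB97M-V/def2-TZVP//B3LYP-D3(BJ)/def2-SVP in the gas phase lies 14.9 kcal/mol over the calculated value.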